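Both alkene carbons in `[N-:8]=[N+:2]=[O:6].COC(=O)CN1C(=O)[CH:3]=[CH:4]C1=O>>COC(=O)CN1C(=O)[C@@H:3]2[O:6][N:2]=[N:8][C@@H:4]2C1=O` stand directly beside a carbonyl group: C3 and C4 each bear one hydrogen and one ring carbonyl carbon, and the drawing makes no distinction between the two. As drawn, from left to right, this step is a 1,3-dipolar cycloaddition of nitrous oxide to an alkene.

The alkene partner, `COC(=O)CN1C(=O)[CH:3]=[CH:4]C1=O`, is a cyclic imide. Its ring has five atoms: the imide nitrogen, the two carbonyl carbons, C3 and C4. The imide nitrogen carries a methylene group, and that methylene group leads on to a methyl ester. Between the methylene carbon and C3 lie the imide nitrogen and one carbonyl carbon, and the same two kinds of atom separate it from C4.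

The other partner, `[N-:8]=[N+:2]=[O:6]`, is a chain of three atoms, N8, N2 and O6, with N2 in the middle. As drawn, N8 has a formal negative charge, N2 a formal positive charge and O6 none, and N8-N2 and O6-N2 are both double bonds. The two ends of this chain, O6 and N8, are the atoms that bond to the alkene.

Two bonds form: O6-C3 and N8-C4. C3-C4 drops to a single bond, and O6-N2 drops to a single bond. N8 and N2 are joined by a double bond on both sides of the arrow as drawn.

The product, `COC(=O)CN1C(=O)[C@@H:3]2[O:6][N:2]=[N:8][C@@H:4]2C1=O`, carries no formal charges. Its new ring has five atoms, O6, N2, N8, C4 and C3, and shares C3-C4 with the imide ring; C3 now bears O6, and C4 bears N8.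

Electronic energies in the gas phase, barriers from the separated molecules; both levels on geometries from B3LYP-D3(BJ)/def2-SVP. 23.7 kcal/mol at B3LYP-D3(BJ)/def2-SVP, 27.6 kcal/mol at B3LYP-D3(BJ)/def2-TZVP: this step's barrier moves by +3.9 kcal/mol between the two. The 75 steps of its class computed alike show +3.5 kcal/mol in the median for that change, eight of ten between +3.0 kcal/mol and +4.0 kcal/mol: this step lies inside that span. What to allow for on a next step of this class computed alike: 0.5 kcal/mol around the barrier at B3LYP-D3(BJ)/def2-SVP with the class's median added, as in eight of ten or more of these steps. Held against this step: the sum, 27.2 kcal/mol, lies 0.4 kcal/mol from the barrier at B3LYP-D3(BJ)/def2-TZVP, 27.6 kcal/mol: inside the allowance.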